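The reactant end of the path holds two molecules, `[CH:6]#[N+:9][CH2-:1]` and `C/[CH:2]=[CH:8]/OC(F)(F)F`, and no bond between them. In the three-atom chain of the first, C6 carries one hydrogen and is triply bonded to N9, which bears the formal positive charge. N9 is joined to C1, a methylene carbon that bears the formal negative charge. In the second molecule, C2 carries a methyl group and is double bonded to C8, and C8 carries a trifluoromethoxy group. The step is drawn with labels on the reacting atoms as `[CH:6]#[N+:9][CH2-:1].C/[CH:2]=[CH:8]/OC(F)(F)F>>C[C@@H:2]1[CH2:1][N:9]=[CH:6][C@H:8]1OC(F)(F)F`. As drawn, from left to right, this step is a 1,3-dipolar cycloaddition of a nitrile ylide to an alkene. Two bonds form, and the drawing pairs the atoms: C6-C8 joins the hydrogen-bearing end of the chain to the carbon with the oxygen substituent, and C1-C2 joins the methylene end to the carbon with the methyl group. C8-C2 drops to a single bond, and C6-N9 drops from a triple to a double bond. The product is a five-membered ring with one nitrogen atom, and the methyl and trifluoromethoxy groups stand on neighbouring ring carbons. In the product, no atom carries a formal charge, and C2 and C8 are drawn as stereocentres.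

Unless the sentence names something else, read every energy as electronic energy at B3LYP-D3(BJ)/def2-SVP in the gas phase and every barrier as measured from the complex of the two partners. The bond orders are of Wiberg's kind, in the IAO basis. The two contacts to look at along the path are C6-C8 and C1-C2. Once 1% of the stretch of the path in which the bonds change lies behind, the electronic energy at B3LYP-D3(BJ)/def2-SVP in the gas phase has come to 5.2 kcal/mol above the complex of the two partners; C6-C8 measures 2.73 Å (bond order 0.06), C1-C2 measures 2.77 Å (0.05).

Where on the path does the transition state lie? 34% of the stretch of the path in which the bonds change lies before the transition state. How high does it stand? The calculation finds an 11.3 kcal/mol barrier in electronic energy above the complex of the two partners at B3LYP-D3(BJ)/def2-SVP in the gas phase. Beside it stands a 13.1 kcal/mol barrier in electronic energy above the complex of the two partners at ωB97M-V/def2-TZVP//B3LYP-D3(BJ)/def2-SVP in the gas phase. How far have the two forming bonds come at that point? The two forming bonds have made 27% of their change in bond order at the transition state, on average: by that measure (under 40% early, over 60% late) it is early; where it lies on the way, in per cent of the stretch, is another measure.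

Do C6-C8 and C1-C2 change together, or one after the other? Along the path C1-C2 and C6-C8 change together. Each bond has its own midpoint: C6-C8 has made half of its change by 52% of the stretch of the path in which the bonds change, and C1-C2 has made half of its change by 49% of that stretch.

Then the atom pairs C6 and C8, C1 and C2 are the ones to look at once more. Once 76% of the stretch of the path in which the bonds change lies behind, the electronic energy at B3LYP-D3(BJ)/def2-SVP in the gas phase has come to 20.8 kcal/mol below the complex of the two partners; C6-C8 measures 1.94 Å (bond order 0.77), C1-C2 measures 1.94 Å (0.82). The point at 76% of that stretch is not the path's end: its energy stands 41.3 kcal/mol above the minimum at the product end of the path. The step as a whole carries a reaction energy of -62.1 kcal/mol in electronic energy between the minima at the two ends of the path at B3LYP-D3(BJ)/def2-SVP in the gas phase. This step's reaction energy is better taken from ωB97M-V/def2-TZVP, which on the same geometries gives -69.4 kcal/mol.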